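Two bonds have to be made in `C/[N+:1]([O-:3])=[CH:4]/c1ccccc1F.FC(F)(F)[C:8]#[CH:2]>>C[N:1]1[O:3][CH:2]=[C:8](C(F)(F)F)[C@H:4]1c1ccccc1F`: C4-C8 and O3-C2. No drawn bond has to be broken outright. C4-N1 drops to a single bond, and C8-C2 drops to a double bond.

Which atoms carry what at the start? In the nitrone, N1 bears a methyl group and a formal positive charge, and O3 bears a formal negative charge. C4 carries one hydrogen and a phenyl ring with fluorine on the carbon next to the point of attachment. N1 is joined to C4 by a double bond and to O3 by a single bond. O3 and C4 are the two ends of this chain of three atoms.

And the alkyne? C8 and C2 are the two carbons of the triple bond. C8 carries the trifluoromethyl group, and C2 is the terminal carbon with its hydrogen.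

Which end meets which? As drawn, C4 bonds to C8 and O3 bonds to C2. The ring carbon that bears the trifluoromethyl group is therefore bonded to C4, and the one that bears hydrogen is bonded to O3.

What does the product look like? Five atoms close into a ring, in the order N1, O3, C2, C8, C4, and C8-C2 is the one double bond of that ring. The formal charges on N1 and O3 are gone. C4 is drawn as a stereocentre with four different neighbours: N1, C8, the aryl ring and hydrogen.

At the saddle point the reacting atoms form a ring of five atoms. How high does that saddle point stand?

No structure was relaxed in a solvent: each number there rests on single points at the gas-phase geometries and is set against the gas phase; energies are electronic, at B3LYP-D3(BJ)/def2-SVP, the barrier counted from the complex of the two partners; 0.5 kcal/mol or less counts as about the same. For the step that forms C4-C8 and O3-C2, the calculation finds a barrier of 14.3 kcal/mol in the gas phase.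

For acetonitrile, the conductor-like model raises the barrier by 0.5 kcal/mol; SMD raises it by 0.3 kcal/mol: both count as about the same as in the gas phase. For toluene, the conductor-like model raises the barrier by 0.3 kcal/mol; SMD raises it by 0.3 kcal/mol: both count as about the same as in the gas phase. Acetonitrile and toluene leave the barrier about where the other does, 0.2 kcal/mol apart, both in the conductor-like model.

By charge is meant the IAO charge. The labelled atoms are N1, O3 and C4 of the nitrone and C8 and C2 of the alkyne; at them C4-C8 and O3-C2 form, C4-N1 drops to a single bond, and C8-C2 drops to a double bond. Signs aside, the labelled atoms bear 0.23 e less charge at the transition state than at the reactant end of the path. In every 100 steps computed alike whose labelled atoms bear over 0.10 e less charge, signs aside, at the transition state, acetonitrile in the conductor-like model lowers the barrier in 31, raises it in 33 and leaves it about the same in 36: this step belongs to the 36 with about the same barrier; in SMD acetonitrile leaves this step's barrier about the same.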